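A: In `C[C:1]1=[CH:5][C@@H:11]2[C:2](=O)[O:6][C@H:3]1[CH:8]=[C:10]2c1cccs1>>C[c:1]1[cH:5][cH:11][c:10](-c2cccs2)[cH:8][cH:3]1.O=[C:2]=[O:6]` two bonds must break, C11-C2 and C3-O6, and the drawing adds none.

B: What is the step called?

A: As drawn, from left to right, this step is a retro-Diels-Alder loss of carbon dioxide from the bicyclic adduct of a 2-pyrone and an alkyne.

B: What stays behind when the bridge of C2 and O6 leaves?

A: A six-membered ring of C1, C5, C11, C10, C8 and C3, with the methyl group on C1 and the thiophene ring on C10. O6-C2 rises to a double bond in the carbon dioxide that departs.

B: Where do the geometries come from?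

A: The saddle point and the minima on both sides were optimised at B3LYP-D3(BJ)/def2-SVP. Every other level here is a single point on those geometries.

B: How high is the saddle point, and how far does the number differ from level to level?

A: For the energies, the level is B3LYP-D3(BJ)/def2-SVP in the gas phase and the energies are given in electronic energy, unless something else is named; a barrier is counted from the reactant at its lowest located minimum. The step carries a barrier of 14.4 kcal/mol in electronic energy above the reactant at its lowest located minimum at B3LYP-D3(BJ)/def2-SVP in the gas phase. The two sides stand at a reaction energy of -44.1 kcal/mol in electronic energy between the separate, relaxed molecules of the two sides at B3LYP-D3(BJ)/def2-SVP in the gas phase.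

B: Same functional, other basis set?

A: Here the step carries a barrier of 13.6 kcal/mol in electronic energy above the reactant at its lowest located minimum at B3LYP-D3(BJ)/6-31G(d)//B3LYP-D3(BJ)/def2-SVP in the gas phase. The two sides stand at a reaction energy of -43.0 kcal/mol in electronic energy between the separate, relaxed molecules of the two sides at B3LYP-D3(BJ)/6-31G(d)//B3LYP-D3(BJ)/def2-SVP in the gas phase. In electronic energy in the gas phase, the change from B3LYP-D3(BJ)/def2-SVP to B3LYP-D3(BJ)/6-31G(d)//B3LYP-D3(BJ)/def2-SVP moves the barrier, counted from the reactant at its lowest located minimum, by 0.8 kcal/mol, which counts as about the same.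

B: Now a different functional, on two basis sets.

A: The calculation gives a barrier of 19.7 kcal/mol in electronic energy above the reactant at its lowest located minimum at M06-2X/6-311+G(d,p)//B3LYP-D3(BJ)/def2-SVP in the gas phase, and for the two sides a reaction energy of -42.1 kcal/mol in electronic energy between the separate, relaxed molecules of the two sides at M06-2X/6-311+G(d,p)//B3LYP-D3(BJ)/def2-SVP in the gas phase. In electronic energy in the gas phase, the change from B3LYP-D3(BJ)/def2-SVP to M06-2X/6-311+G(d,p)//B3LYP-D3(BJ)/def2-SVP raises the barrier, counted from the reactant at its lowest located minimum, by 5.3 kcal/mol. On the second basis set the step has a barrier of 20.0 kcal/mol in electronic energy above the reactant at its lowest located minimum at M06-2X/def2-TZVP//B3LYP-D3(BJ)/def2-SVP in the gas phase. The two sides come with a reaction energy of -43.5 kcal/mol in electronic energy between the separate, relaxed molecules of the two sides at M06-2X/def2-TZVP//B3LYP-D3(BJ)/def2-SVP in the gas phase. In electronic energy in the gas phase, the change from B3LYP-D3(BJ)/def2-SVP to M06-2X/def2-TZVP//B3LYP-D3(BJ)/def2-SVP raises the barrier, counted from the reactant at its lowest located minimum, by 5.6 kcal/mol.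

B: Two further functionals remain. What do they give?

A: One gives the step a barrier of 18.3 kcal/mol in electronic energy above the reactant at its lowest located minimum at PBE0-D3(BJ)/def2-SVP//B3LYP-D3(BJ)/def2-SVP in the gas phase, and the two sides a reaction energy of -37.3 kcal/mol in electronic energy between the separate, relaxed molecules of the two sides at PBE0-D3(BJ)/def2-SVP//B3LYP-D3(BJ)/def2-SVP in the gas phase. In electronic energy in the gas phase, the change from B3LYP-D3(BJ)/def2-SVP to PBE0-D3(BJ)/def2-SVP//B3LYP-D3(BJ)/def2-SVP raises the barrier, counted from the reactant at its lowest located minimum, by 3.9 kcal/mol.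

B: And the other one?

A: There the step has a barrier of 17.8 kcal/mol in electronic energy above the reactant at its lowest located minimum at ωB97X-D/6-311+G(d,p)//B3LYP-D3(BJ)/def2-SVP in the gas phase, and the two sides have a reaction energy of -44.3 kcal/mol in electronic energy between the separate, relaxed molecules of the two sides at ωB97X-D/6-311+G(d,p)//B3LYP-D3(BJ)/def2-SVP in the gas phase. In electronic energy in the gas phase, the change from B3LYP-D3(BJ)/def2-SVP to ωB97X-D/6-311+G(d,p)//B3LYP-D3(BJ)/def2-SVP raises the barrier, counted from the reactant at its lowest located minimum, by 3.4 kcal/mol.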